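The question is which bonds change in this step and what correction its barrier carries, in its own case and in its class. As drawn, an ethyl group and an aminooxy group sit on two neighbouring carbons: `C[CH2:3][C@@H:6](N)[C@H:2](C)[O:7]N>>C[CH2:3][C@H:2](C)[C@@H:6](N)[O:7]N`. In this step, as in every member of its class, a carbon-carbon bond forms, a carbon-oxygen bond forms, a carbon-carbon bond breaks and a carbon-oxygen bond breaks; the members are steps that start from one molecule, all from two public data sets and recomputed here. In the steps of one class the same bonds change and the same ones share an atom; the members have at most 10 non-hydrogen atoms. The reactant is an open chain of five carbons, and its reacting atoms lie at the centre of that chain. C6 bears a primary amino group, one hydrogen and the ethyl group, which is attached through its methylene carbon C3. The neighbouring carbon C2 bears one hydrogen, a methyl group and O7. O7 is the oxygen of the aminooxy group, and its second substituent is an amino group. C3 and O7 are therefore attached to different carbons of the bonded pair C2 and C6. Four bonds change in the same step. C6-C3 breaks and C2-C3 forms, and the ethyl group is then attached to C2. C2-O7 breaks and C6-O7 forms, and the aminooxy group is then attached to C6. At the saddle point C2, C3, C6 and O7 form a ring of four atoms. The product has a branched carbon chain: C2 now bears both the ethyl and the methyl group, and C6 now bears a nitrogen and an oxygen on the same carbon. In this class one molecule passes through the saddle point; its barriers here are measured from the minimum at the reactant end of the path, at B3LYP-D3(BJ)/def2-SVP, on that level's own geometries and harmonic frequencies, the gas ideal at 1 atm, 298.15 K. Zero-point energy, thermal enthalpy and entropy all change on the way up; the first two changes, and minus the temperature times the third, make the electronic barrier a free energy of activation. For this step the calculation gives 87.9 kcal/mol in electronic energy and 82.1 kcal/mol in free energy: its correction is -5.8 kcal/mol. By itself the entropy term is -2.0 kcal/mol: on one molecule's way to the saddle point, translation and nearly all rotation stay as they were. In the 92 steps counted for this class the median correction is -4.9 kcal/mol, four in five from -6.5 kcal/mol to -2.4 kcal/mol; this step's correction lies inside that range. To estimate a further step of this class, take 4.9 kcal/mol off its electronic barrier and expect to be within 2.5 kcal/mol, as for at least four in five counted steps. What the median correction gives here, 83.0 kcal/mol, misses the computed 82.1 kcal/mol by 0.9 kcal/mol: inside the margin.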